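`c1ccc(C[CH2:6]/[CH:4]=[CH:9]\[CH:1]=[CH:2]/[CH:10]=[CH2:7])cc1>>c1ccc(C/[CH:6]=[CH:4]/[CH:9]=[CH:1]\[CH:2]=[CH:10]/[CH3:7])cc1`

`NC(=O)[CH2:6]/[CH:4]=[CH:9]\[CH:1]=[CH:2]/[CH:10]=[CH2:7]>>NC(=O)/[CH:6]=[CH:4]/[CH:9]=[CH:1]\[CH:2]=[CH:10]/[CH3:7]`

Taken from left to right as drawn, the one reaction is a [1,7]-sigmatropic hydrogen shift and so is the other.

Both members share one seven-carbon chain, which reads C6, C4, C9, C1, C2, C10, C7 from end to end, and the same hydrogen, H6, is the one that changes its carbon. On the left-hand side of each reaction stands a triene whose chain ends at C6, a saturated carbon holding H6 and the group that varies, and at C7, a methylene end. On the right-hand side stands an isomeric triene: C7 is now a methyl end holding the former H6, and C6 is a doubly bonded carbon with one hydrogen left on it. The right-hand side has H6-C7, which forms, and has lost H6-C6, which breaks. Each of C6-C4, C9-C1 and C2-C10 rises to a double bond, and each of C4-C9, C1-C2 and C10-C7 drops to a single bond. The one thing changed is the group on C6. The benzyl member joins C6 through a methylene carbon carrying a phenyl ring; the carbamoyl member joins C6 through a carbonyl carbon carrying an amino group. On both sides of both reactions that group sits directly on C6, an atom whose bonds change.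

What is compared throughout is the electronic reaction energy in the gas phase; a difference of 1.0 kcal/mol or less is too close to call; above that, the lower reaction energy is the more negative or less positive one; one definition serves both members: right-hand side less left-hand side, taken between the reactant and the product, each at its lowest located minimum; the same structures, those optimised at B3LYP-D3(BJ)/def2-SVP, are used at both levels.

The reaction energies at B3LYP-D3(BJ)/def2-SVP are -1.9 kcal/mol (the benzyl member) and -5.1 kcal/mol (the carbamoyl member): the carbamoyl member is lower in reaction energy by 3.2 kcal/mol.

For the reaction energy at ωB97M-V/def2-TZVP the calculation returns -1.6 kcal/mol for the benzyl member and -3.2 kcal/mol for the carbamoyl member; the difference comes to 1.6 kcal/mol, and the lower value belongs to the carbamoyl member.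

Run the carbamoyl member's reaction forwards and the benzyl member's backwards, on paper: the energy of that exchange is the carbamoyl member's reaction energy less the benzyl member's.

The benzyl member's reaction energy shifts by +0.3 kcal/mol between B3LYP-D3(BJ)/def2-SVP and ωB97M-V/def2-TZVP; the carbamoyl member's shifts by +1.9 kcal/mol; the difference reads -3.2 kcal/mol at B3LYP-D3(BJ)/def2-SVP and -1.6 kcal/mol at ωB97M-V/def2-TZVP and so changes by 1.6 kcal/mol.

From 66 reactions of this class 164 pairs were formed and counted: the median shift of a reaction energy is 0.7 kcal/mol in size, the median change of a difference 1.2 kcal/mol; eight in ten differences change by 2.3 kcal/mol or less; for the 96 pairs that can be ranked at B3LYP-D3(BJ)/def2-SVP, the ranking at ωB97M-V/def2-TZVP is the same in 80, reversed in none and too close to call in 16; this pair is part of that count.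

If a further pair from the class is to be judged, carry the difference at B3LYP-D3(BJ)/def2-SVP over unchanged; eight times out of ten the difference at ωB97M-V/def2-TZVP lies within 2.3 kcal/mol of that; the lower member stays the lower in 80 of 96 pairs that can be ranked; in this class one reaction energy alone shifts no more than a difference changes: 0.7 kcal/mol against 1.2 kcal/mol in the median; whether either level is right in itself, these counts do not say.

In this pair the difference changes by 1.6 kcal/mol, within the rule's 2.3 kcal/mol; the ranking is the same both times: the carbamoyl member lies lower at B3LYP-D3(BJ)/def2-SVP and at ωB97M-V/def2-TZVP.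

How often such an estimate holds was counted on some computed cases of the class; for further cases it may hold less often.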